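Which bonds have to be made and broken in `COc1ccc([C:1]2=[C:7](Cl)[CH2:8][C:5](=[O:4])[CH2:3]2)cc1>>COc1ccc([C:1]([C:7](Cl)=[CH2:8])=[CH2:3])cc1.[C-:5]#[O+:4]`, and what stands at the reacting atoms? The step drawn here, read from left to right, is a cheletropic loss of carbon monoxide from a cyclic ketone to a diene. C8-C5 and C3-C5 break, and no new bond joins two atoms that are apart in the ketone. The ketone is a five-membered ring of C1, C7, C8, C5 and C3. C5 is its carbonyl carbon, double-bonded to O4 and flanked by the methylene carbons C3 and C8. With both of its ring bonds broken, C5 leaves the ring with O4 as carbon monoxide. In that molecule C5-O4 is drawn as a triple bond, with a formal negative charge on C5 and a formal positive charge on O4. In the remaining carbon skeleton, C7-C1, the double bond of the ring, drops to a single bond. C8-C7 rises to a double bond, and C1-C3 rises to a double bond. The diene is a chain of the four carbons C3, C1, C7 and C8, with C3 and C8 as its methylene ends. C1, next to C3, carries a para-methoxyphenyl group. C7, next to C8, carries a chlorine atom. Every barrier is taken from the reactant at its lowest located minimum; the barriers told here are electronic energies, all at B3LYP-D3(BJ)/def2-SVP; every structure stays as optimised in the gas phase; a solvent model changes the energy alone. This step's barrier is 58.9 kcal/mol in a conductor-like polarizable continuum model of acetonitrile and 61.0 kcal/mol in the SMD (solvation model based on density) continuum model of acetonitrile: the change of model shifts the barrier by +2.1 kcal/mol. Among the steps counted for the class, 453 in all, the barrier shifts by a median of +1.3 kcal/mol, in eight of ten steps by +1.0 kcal/mol to +2.1 kcal/mol; this step is one of the counted; it lies at the upper edge of that span. If a further step of this class is in question, add 1.3 kcal/mol to the value in the conductor-like model of acetonitrile, and the result estimates that step's barrier in the SMD model of acetonitrile; that estimate has a margin of 0.8 kcal/mol (so far does the span reach from its median); the margin takes up the spread of the shift: how near a continuum model comes to a real solvent is another matter; the margin of this class is larger than half of its median shift (0.8 kcal/mol against 1.3 kcal/mol): in eight of ten counted steps the barrier shifts the same way, by +1.0 kcal/mol at one end and +2.1 kcal/mol at the other. Taking this step as the case, 58.9 kcal/mol plus 1.3 kcal/mol is 60.2 kcal/mol; computed in the SMD model of acetonitrile, the barrier is 61.0 kcal/mol, and that leaves 0.8 kcal/mol, inside the margin; with nothing added the gap would be 2.1 kcal/mol.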